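`Fc1cc(F)c[c:3]([S@@+:5]([CH2-:9])[CH2:8][CH3:6])c1`

The bonds to make and break are H6-C9, H6-C6 and C8-S5, on this drawing: `Fc1cc(F)c[c:3]([S@@+:5]([CH2-:9])[CH2:8][CH3:6])c1>>Fc1cc(F)c[c:3]([S:5][CH3:9])c1.[CH2:8]=[CH2:6]`. As drawn, from left to right, this step is an alpha',beta elimination of a free sulfonium ylide over five centres, the ylide carbon taking the beta hydrogen, giving an alkene and a sulfide.

On the left stands a single molecule, `[CH2-:9][S@@+:5]([CH2:8][CH3:6])[c:3]1cc(F)cc(F)c1`, an aryl sulfonium ylide: S5 carries the formal plus charge and C9, a methylene carbon, the formal minus charge. The aryl group is a benzene ring with two fluorines, each meta to C3, the ring carbon on sulfur. The other alkyl arm on S5 is an ethyl group: C8 is its methylene carbon, bonded to sulfur, and C6 is its methyl carbon, which carries H6. S5 is drawn as a stereocentre. The five centres are H6, C6, C8, S5 and C9. On the right stand two molecules: the aryl methyl sulfide `[CH3:9][S:5][c:3]1cc(F)cc(F)c1` and ethene `[CH2:8]=[CH2:6]`. H6-C9 is the new bond, and H6-C6 is lost. C9 ends as the methyl carbon of the sulfide, with the former H6 as its third hydrogen. C8-S5 breaks, which takes the ethyl arm off sulfur and leaves S5 with two carbons. C6-C8 rises to a double bond, and those two carbons make up the ethene. Both formal charges are gone on the right, and the stereocentre at S5 with them.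

Each reaction energy is the difference between the separate, relaxed molecules of the two sides: what the product side has, less what the reactant side has; everything here is at B3LYP-D3(BJ)/def2-SVP in the gas phase, the geometries and harmonic frequencies too; the class is one in which one molecule becomes two; the free energies refer to 298.15 K and to ideal gases at 1 atm each; by the entropy term is meant minus the temperature times the step's change of entropy: plus where entropy falls, minus where it rises. The correction of this step is -12.3 kcal/mol: its reaction energy is -30.0 kcal/mol in electronic energy and -42.3 kcal/mol in free energy. The entropy term, taken alone, is -11.2 kcal/mol: parting one molecule into two turns vibration into translation and rotation; what is left of the correction, -1.1 kcal/mol, is zero-point energy and thermal enthalpy. Leaving the class aside and counting all 8,900 computed steps in which one molecule becomes two, none larger than 27 non-hydrogen atoms, the middle one of the corrections is -15.2 kcal/mol; four in five stay between -17.1 kcal/mol and -13.4 kcal/mol; where no class is known, the rule by the count of molecules serves: take 15.2 kcal/mol off the electronic reaction energy and keep a margin of 1.9 kcal/mol. That margin comes from the steps counted, most of which lose a small molecule, and does not hold for every class: many steps that split a molecule take off about 18 kcal/mol. Within the class, over 62 counted steps, the correction has its median at -13.0 kcal/mol; -13.9 kcal/mol to -12.0 kcal/mol holds four of five; the step told here stands inside that range. For a further step of the class: take 13.0 kcal/mol off its electronic reaction energy to obtain the one in free energy; margin 1.0 kcal/mol, which is that range's greatest distance from the median and holds at least four in five of the counted corrections; a margin here is on the correction alone, not on the reaction energy's own accuracy. For this step the count of molecules alone leads to -45.2 kcal/mol, the calculation to -42.3 kcal/mol: a gap of 2.9 kcal/mol, outside the count's margin of 1.9 kcal/mol. The class's rule, worked likewise: -30.0 kcal/mol less 13.0 kcal/mol gives -43.0 kcal/mol, and that lies 0.7 kcal/mol from the computed -42.3 kcal/mol, inside the class's margin of 1.0 kcal/mol; the nearer estimate is the class's.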